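How do I read this step from its structures, and what do I allow for on its barrier?

Look at what sits on the reacting atoms in the reaction as drawn: `CS[C:7](=[S:6])[O:4][CH2:1][CH2:2]OC(C)C>>CS[C:7]([SH:6])=[O:4].CC(C)O[CH:2]=[CH2:1]`. The step drawn here, read from left to right, is a Chugaev elimination. The reactant, `CS[C:7](=[S:6])[O:4][CH2:1][CH2:2]OC(C)C`, is one open chain with no ring in it. C7 is a carbon with three neighbours: the methylthio group, S6 joined by a double bond, and O4 joined by a single bond. O4 links C7 to C1, a methylene carbon that bears two hydrogens. C1 is bonded to C2, and C2 bears H2, one further hydrogen and the oxygen of the isopropoxy group. The methylthio group on C7 and the isopropoxy group on C2 stay intact throughout. Now walk along the chain of reacting atoms. S6 stands at one end of it and H2 at the other, with C7, O4, C1 and C2 between them. The new bond H2-S6 forms between those two ends. H2-C2 breaks and C1-O4 breaks, and the chain parts into two molecules. C2-C1 rises to a double bond. O4-C7 rises to a double bond, and C7-S6 drops to a single bond. At the saddle point the reacting atoms form a ring of six atoms: H2, S6, C7, O4, C1 and C2. Of the two molecules that come out, `CS[C:7](=[O:4])[SH:6]` carries the new bonds at S6 and C7, and `[CH2:1]=[CH:2]OC(C)C` carries the new double bond between C2 and C1, with the isopropoxy group on C2.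

Electronic energies in the gas phase, barriers from the reactant at its lowest located minimum; both levels on geometries from B3LYP-D3(BJ)/def2-SVP. -1.6 kcal/mol: by so much this step's barrier moves from B3LYP/def2-SVP, 42.8 kcal/mol, to B3LYP-D3(BJ)/def2-SVP, 41.2 kcal/mol. The class's own record, 105 steps computed alike: a median move of -0.4 kcal/mol, eight of ten from -1.7 kcal/mol to +0.7 kcal/mol: this step lies inside that span. The class's median move, -0.4 kcal/mol, is small: what counts on a next step of this class computed alike is the allowance: the barrier at B3LYP/def2-SVP with the median added came within 1.3 kcal/mol of the barrier at B3LYP-D3(BJ)/def2-SVP in eight of ten or more of these steps. On this step itself 42.8 kcal/mol with the median added gives 42.4 kcal/mol, 1.2 kcal/mol from the 41.2 kcal/mol at B3LYP-D3(BJ)/def2-SVP: within that allowance; with nothing added the two barriers lie 1.6 kcal/mol apart; this step is one of the 105 steps counted.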